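`C[C:3](=[O:2])[C:4](N)=O`

How far is the barrier of this step corrected, and what margin do I keep on a further step like it?

Start with the ring of three atoms at the saddle point, C3, O2 and C4, and with the reaction that holds them: `C[C:3](=[O:2])[C:4](N)=O>>C[C-:3]=[O+:2][C:4](N)=O`. The bonds that change in this step: a carbon-oxygen bond forms and a carbon-carbon bond breaks; the members of its class, steps that start from one molecule, drawn from two public data sets and recomputed here, share this pattern. Membership goes by the changing bonds and by which of them share an atom, not by what else the molecule bears; the largest member has 9 non-hydrogen atoms.

Now look at the reactant atom by atom. It is a neutral molecule in which a ketone group and an amide group are joined directly through their carbonyl carbons. C3 is the ketone carbon: it bears a methyl group and the double-bonded oxygen O2. C4 is the amide carbon: it bears the nitrogen of the amide and a second oxygen, double-bonded to it. O2 has no bond to C4 in the reactant, and the link between the two carbonyl carbons is C3-C4.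

In this step C3-C4 breaks and O2-C4 forms. The two bonds share C4, and the third side of the ring at the saddle point is the bond between C3 and O2. In the product, O2 holds the new bond to C4 and bears a formal positive charge, C3 bears the methyl group and a formal negative charge, and C4 bears three heteroatoms: O2, its second oxygen and the nitrogen.

The two barriers are taken from the minimum at the reactant end of the path; one level serves throughout, B3LYP-D3(BJ)/def2-SVP, for geometries and harmonic frequencies too; free energies are for an ideal gas at 1 atm, 298.15 K; in this class one molecule passes through the saddle point. From electronic to Gibbs free energy a barrier adds three changes: zero-point energy, thermal enthalpy, and entropy times minus the temperature. This step has an electronic barrier of 81.3 kcal/mol; in free energy it stands at 78.9 kcal/mol: a correction of -2.4 kcal/mol. Over 44 counted steps of the class: a median correction of -2.0 kcal/mol, -2.9 kcal/mol to -1.0 kcal/mol for four in five; this step's correction lies inside that range. For a further step of the class: its electronic barrier less 2.0 kcal/mol, margin 1.0 kcal/mol: enough in at least four of five counted steps. Checked on this step itself: 79.3 kcal/mol from the rule, 78.9 kcal/mol from the calculation, a distance of 0.4 kcal/mol, inside the margin.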